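Let us look at what sits where in `CO[B:9](OC)[C@@H:8]1[CH:2]=[CH:1][CH:3]=[C:6]1C>>CO[B:9](OC)[C@:6]1(C)[CH:8]=[CH:2][CH:1]=[CH:3]1`. In the reactant, B9 carries two methoxy groups and sits on C8, a ring carbon that also holds a hydrogen. Beside C8 in the five-membered ring stands C6, which carries the methyl group and a double bond to C3. In the product, B9 and the methyl group share C6. Reading across the arrow, B9-C8 breaks and B9-C6 forms. C8-C2 and C3-C1 rise to double bonds, while C1-C2 and C6-C3 drop to single bonds.

As drawn, from left to right, this step is a [1,5]-sigmatropic shift of a boryl group around a cyclopentadiene ring.

What should the climb cost? The forecaster reasoned that the empty orbital on boron would accept electron density from the diene in the transition state. It thought that this should make the shift easier than a hydrogen or alkyl shift. It argued that the two methoxy groups would blunt the Lewis acidity of boron through their oxygen lone pairs, which should raise the barrier. The forecaster judged that the methyl group on C6 would weaken the incoming B9-C6 bond.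

And the end of the step? The forecaster reasoned that the methyl group would stabilise the diene from its place on a double-bond carbon. It argued that the product should give up that advantage, and it expected a further cost from the methyl and boryl groups sharing C6. It concluded that the product would lie above the reactant.

Now we need energies. Here the level is ωB97M-V/def2-TZVP//B3LYP-D3(BJ)/def2-SVP in the gas phase, energies are told in electronic energy and a barrier is measured from the reactant at its lowest located minimum, save where something else is named. The climb comes to a 21.0 kcal/mol barrier above the reactant at its lowest located minimum, in electronic energy at ωB97M-V/def2-TZVP//B3LYP-D3(BJ)/def2-SVP in the gas phase. The blind forecast of 19.0 kcal/mol for the barrier in electronic energy above the reactant at its lowest located minimum at ωB97M-V/def2-TZVP//B3LYP-D3(BJ)/def2-SVP in the gas phase proved 2.0 kcal/mol too low, which counts as a hit.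

From where do we count? A second starting point gives an 18.7 kcal/mol barrier above the minimum at the reactant end of the path, in electronic energy at ωB97M-V/def2-TZVP//B3LYP-D3(BJ)/def2-SVP in the gas phase.

Now we turn to the level of theory. The barrier in electronic energy above the reactant at its lowest located minimum in the gas phase, always with the saddle point and the minima on both sides as optimised at B3LYP-D3(BJ)/def2-SVP, comes to 21.0 kcal/mol at B3LYP-D3(BJ)/def2-SVP, 22.4 kcal/mol at B3LYP-D3(BJ)/def2-TZVP, 19.1 kcal/mol at PBE0-D3(BJ)/def2-TZVP, 20.7 kcal/mol at ωB97X-D/def2-SVP and 21.0 kcal/mol at ωB97M-V/def2-TZVP. Taking the shifts one by one, from B3LYP-D3(BJ)/def2-SVP to B3LYP-D3(BJ)/def2-TZVP//B3LYP-D3(BJ)/def2-SVP the barrier, counted from the reactant at its lowest located minimum, rises by 1.4 kcal/mol; both barriers are in electronic energy in the gas phase. Next in the row, from B3LYP-D3(BJ)/def2-SVP to PBE0-D3(BJ)/def2-TZVP//B3LYP-D3(BJ)/def2-SVP the barrier, counted from the reactant at its lowest located minimum, falls by 1.9 kcal/mol; both barriers are in electronic energy in the gas phase. Finally, from B3LYP-D3(BJ)/def2-SVP to ωB97X-D/def2-SVP//B3LYP-D3(BJ)/def2-SVP the barrier, counted from the reactant at its lowest located minimum, moves by 0.3 kcal/mol: the two values count as about the same; both barriers are in electronic energy in the gas phase.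

Where does the step lead? The path ends with a 5.5 kcal/mol reaction energy between the minima at the two ends of the path, in electronic energy at ωB97M-V/def2-TZVP//B3LYP-D3(BJ)/def2-SVP in the gas phase. The geometry's level gives a 6.2 kcal/mol reaction energy between the minima at the two ends of the path, in electronic energy at B3LYP-D3(BJ)/def2-SVP in the gas phase. We also have a 4.9 kcal/mol reaction energy between the reactant and the product, each at its lowest located minimum, in electronic energy at ωB97M-V/def2-TZVP//B3LYP-D3(BJ)/def2-SVP in the gas phase. As for where the step ends, the blind forecast of 3.0 kcal/mol for the reaction energy in electronic energy between the reactant and the product, each at its lowest located minimum at ωB97M-V/def2-TZVP//B3LYP-D3(BJ)/def2-SVP in the gas phase proved 1.9 kcal/mol too low, which counts as a hit.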